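`CC(C)(C)[C:8]1=[CH:5][C@H:3]2[C:11](C)=[CH:6][C@@H:2]1[C:1](=O)[O:9]2`

A: Here is the step, with a tert-butyl group on C8 and a methyl group on C11: `CC(C)(C)[C:8]1=[CH:5][C@H:3]2[C:11](C)=[CH:6][C@@H:2]1[C:1](=O)[O:9]2>>CC(C)(C)[c:8]1[cH:2][cH:6][c:11](C)[cH:3][cH:5]1.O=[C:1]=[O:9]`.

B: Walk me through the left side.

A: Six carbons make up the main ring: C8, C5, C3, C11, C6 and C2. C8 is double-bonded to C5, and C11 to C6. C5 and C6 each carry one hydrogen. C2 and C3 are the bridgeheads, each with one hydrogen, and C1 and O9 form the bridge between them. C1 also carries the carbonyl oxygen, and O9 joins C1 to C3.

B: So the substituted carbons flank the bridgeheads: C2 has C8 beside it, with the tert-butyl group, and also C6; C3 has C11, with the methyl group, and also C5.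

A: Right. On the right side stand a benzene ring with those two groups opposite each other, and carbon dioxide, made of C1, O9 and the carbonyl oxygen. Two bonds break: C2-C1 and C3-O9.

B: One carbon-carbon bond and one carbon-oxygen bond, then, both to the bridge. What do we call the step?

A: The step drawn here, read from left to right, is a retro-Diels-Alder loss of carbon dioxide from the bicyclic adduct of a 2-pyrone and an alkyne.

B: Give me the terms for the numbers, then the two bonds.

A: What follows is electronic energy at B3LYP-D3(BJ)/def2-SVP in the gas phase wherever nothing else is named, with each barrier counted from the minimum at the reactant end of the path. Bond orders are Wiberg bond orders in the IAO basis.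

B: How do C2-C1 and C3-O9 stand near the reactant end of the path?

A: At 3% of the stretch of the path in which the bonds change the electronic energy at B3LYP-D3(BJ)/def2-SVP in the gas phase is 4.7 kcal/mol above the minimum at the reactant end of the path, with C2-C1 at 1.56 Å (bond order 0.88), C3-O9 at 1.60 Å (0.80).

B: Do C3-O9 and C2-C1 change together or one after the other?

A: Along the path C3-O9 changes before C2-C1. Bond by bond, C3-O9 is half changed at 35% of the stretch of the path in which the bonds change, and C2-C1 is half changed at 53% of that stretch.

B: How high is the climb?

A: The calculation has a barrier in electronic energy above the minimum at the reactant end of the path at B3LYP-D3(BJ)/def2-SVP in the gas phase that comes to 14.7 kcal/mol. Beside it stands a barrier in electronic energy above the minimum at the reactant end of the path at ωB97M-V/def2-TZVP//B3LYP-D3(BJ)/def2-SVP in the gas phase that comes to 19.7 kcal/mol.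

B: Where does the transition state lie?

A: The transition state comes at 36% of the stretch of the path in which the bonds change.

B: How far have C2-C1 and C3-O9 come by then, going by their bond orders?

A: The two breaking bonds have made 39% of their change in bond order at the transition state, on average: by that measure (under 40% early, over 60% late) it is early; where it lies on the way, in per cent of the stretch, is another measure.

B: And the atoms C2, C1, C3 and O9 at that saddle point?

A: At 36% of the stretch of the path in which the bonds change the electronic energy at B3LYP-D3(BJ)/def2-SVP in the gas phase is 14.7 kcal/mol above the minimum at the reactant end of the path, with C2-C1 at 1.72 Å (bond order 0.68), C3-O9 at 1.96 Å (0.43). The point at 36% of that stretch is not the path's end: its energy stands 62.2 kcal/mol above the minimum at the product end of the path. The step has a -47.5 kcal/mol reaction energy in electronic energy between the minima at the two ends of the path at B3LYP-D3(BJ)/def2-SVP in the gas phase.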